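`CC[C@H:3](C#N)[OH:8]`

Question: H3-H8 has to be made and C3-H3 and O8-H8 have to be broken in `CC[C@H:3](C#N)[OH:8]>>CC[C:3](C#N)=[O:8].[H][H]`; what barrier does this step carry, and where does its correction stand among the steps of its class? The class of this step gathers steps that start from one molecule, drawn from two public data sets and recomputed at one level, in each of which, as here, a hydrogen-hydrogen bond forms, a carbon-hydrogen bond breaks, a hydrogen-oxygen bond breaks and a carbon-oxygen single bond becomes a double bond. Membership goes by the changing bonds and by which of them share an atom, not by what else the molecule bears; the largest member has 9 non-hydrogen atoms.

The reactant `CC[C@@H:3]([OH:8])C#N` is a cyanohydrin, an open chain of four carbons with no ring. C3 is its one stereocentre and carries four different substituents: an ethyl group, a cyano group, the hydrogen H3 and the hydroxyl oxygen O8. O8 is bonded to C3 and to H8 and to nothing else. H3 and H8 therefore stand on two directly bonded atoms, one on carbon and one on oxygen. H3-H8 forms between these two hydrogens. C3-H3 breaks, O8-H8 breaks, and C3-O8 rises to a double bond. At the saddle point the reacting atoms C3, H3, H8 and O8 form a ring of four atoms. One molecule gives two. What is new in the acyl cyanide `CC[C:3](=[O:8])C#N` is its carbonyl group: C3 now bears O8 by a double bond and holds no hydrogen, O8 is bonded to C3 alone, and the stereocentre is gone. The second product, `[H][H]`, is molecular hydrogen, H3 bonded to H8.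

Both barriers count from the minimum at the reactant end of the path, at B3LYP-D3(BJ)/def2-SVP, with geometries and harmonic frequencies of that level, as an ideal gas at 298.15 K and 1 atm; in this class one molecule passes through the saddle point. A Gibbs free energy of activation adds to the electronic barrier the changes in zero-point energy, thermal enthalpy and, times minus the temperature, entropy. In electronic energy the barrier is 92.4 kcal/mol, in free energy 86.4 kcal/mol: this step's correction comes to -6.0 kcal/mol. Over 102 counted steps of the class: a median correction of -5.9 kcal/mol, -6.9 kcal/mol to -5.4 kcal/mol for four in five; this step's correction lies inside that range. For a further step of the class: its electronic barrier less 5.9 kcal/mol, margin 1.0 kcal/mol: enough in at least four of five counted steps. What the median correction gives here, 86.5 kcal/mol, misses the computed 86.4 kcal/mol by 0.1 kcal/mol: inside the margin.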